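`c1ccc([C:2]#[N+:4][CH2-:9])cc1.N#CC[CH:7]=[CH2:1]>>N#CC[C@H:7]1[CH2:9][N:4]=[C:2](c2ccccc2)[CH2:1]1`

`c1ccc([C:2]#[N+:4][CH2-:9])cc1.CO[CH:7]=[CH2:1]>>CO[C@H:7]1[CH2:9][N:4]=[C:2](c2ccccc2)[CH2:1]1`

One class holds both reactions shown: taken from left to right as drawn, either one is a 1,3-dipolar cycloaddition of a nitrile ylide to an alkene.

The single change between the two structures is the group on C7: the cyanomethyl member carries a cyanomethyl group there, the methoxy member a methoxy group. On the left-hand side of each reaction stand two separate molecules. One is identical in both members, `[CH2-:9][N+:4]#[C:2]c1ccccc1`: a phenyl group on C2, a triple bond from C2 to N4, a formal positive charge on N4 and a formal negative charge on the methylene carbon C9. The other is an alkene with its double bond between C7 and the methylene end C1. The right-hand side of each reaction is one molecule with a five-membered ring and no formal charges. That ring runs C7, C9, N4, C2, C1 and back to C7. Two bonds form in both members: C2-C1 and C9-C7. C1-C7 drops to a single bond, and the link between C2 and N4 is a double bond on this side. No bond breaks. The changed group sits directly on C7, an atom whose bonds change: on an alkene carbon at the left, on a ring carbon at the right. In the methoxy member its oxygen is joined to C7; in the cyanomethyl member a methylene carbon is joined to C7, and the cyano group stands on that methylene carbon.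

The four reaction energies are computed at B3LYP-D3(BJ)/def2-SVP for the gas phase; a difference of 1.0 kcal/mol or less is too close to call; above that, the lower reaction energy is the more negative or less positive one; the four numbers rest on the structures optimised at B3LYP-D3(BJ)/def2-SVP, on which the harmonic frequencies are computed at the same level; for both members the reaction energy is taken between the separate, relaxed molecules of the two sides, right-hand side less left-hand side; in the zero-point-corrected energy each molecule's electronic energy is raised by the zero-point energy of its harmonic vibrations. For the reaction energy in electronic energy the calculation returns -73.8 kcal/mol for the cyanomethyl member and -67.8 kcal/mol for the methoxy member; the cyanomethyl member's reaction energy is the lower of the two, by 6.0 kcal/mol. The reaction energies in the zero-point-corrected energy are -67.8 kcal/mol (the cyanomethyl member) and -62.5 kcal/mol (the methoxy member); the difference comes to 5.3 kcal/mol, and the lower value belongs to the cyanomethyl member. The difference, the methoxy member's reaction energy less the cyanomethyl member's, is itself a reaction energy: that of a formal exchange, the methoxy member's reaction run forwards and the cyanomethyl member's run backwards. On going from electronic energy to the zero-point-corrected energy the reaction energy of the cyanomethyl member shifts by +6.0 kcal/mol, the one of the methoxy member by +5.3 kcal/mol; the difference was +6.0 kcal/mol and becomes +5.3 kcal/mol: a change of 0.7 kcal/mol. From 176 reactions of this class 149 pairs were formed and counted: one reaction energy shifts by 6.2 kcal/mol and a pair's difference by 0.2 kcal/mol (median sizes); in eight pairs out of ten the difference changes by 0.5 kcal/mol at most; ranking is possible in electronic energy for 115 pairs: in the zero-point-corrected energy the ranking comes out the same in 112, opposite in none, too close to call in 3; this pair is part of that count. If the pair is a new one of this class, the difference in electronic energy is kept as the estimate in the zero-point-corrected energy, with 0.5 kcal/mol either way covering eight cases out of ten; in 112 of the 115 ranked pairs the lower member stays the same; the 0.2 kcal/mol of a difference compares with 6.2 kcal/mol for a reaction energy on its own: at least double; the accuracy of the harmonic treatment is not what these counts test. This pair: a change of 0.7 kcal/mol in the difference, outside the 0.5 kcal/mol that covers eight pairs in ten; and the cyanomethyl member keeps the lower reaction energy from electronic energy to the zero-point-corrected energy.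

How often such an estimate holds was counted on some computed cases of the class; for further cases it may hold less often.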